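Reading the drawing, I start with the groups on and next to the reacting atoms: `O=C(C(F)(F)F)[C@H:9]1[CH:4]=[CH:1][CH2:2][C:6](=O)[O:5]1>>O=[C:6]=[O:5].O=C(C(F)(F)F)/[CH:9]=[CH:4]\[CH:1]=[CH2:2]`. As drawn, from left to right, this step is a retro-hetero-Diels-Alder loss of carbon dioxide from a 3,6-dihydro-2-pyranone to a diene.

The left side is one molecule, a six-membered lactone. C9 is the ring carbon bonded to the ring oxygen O5; it bears one hydrogen and a ketone carbonyl that carries a trifluoromethyl group, and it is drawn as a stereocentre. C6 is the lactone carbonyl carbon, bonded to O5 and to its carbonyl oxygen. C2 is a methylene group between C6 and the alkene carbon C1, and C1 is double-bonded to C4, which is bonded to C9.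

The right side has two molecules. One is carbon dioxide, made of C6, O5 and the lactone's carbonyl oxygen. The other is an open-chain diene, with C2 as its methylene end and the ketone on C9.

C2-C6 breaks and C9-O5 breaks. C2-C1 rises to a double bond, as do C4-C9 and O5-C6, while C1-C4 drops to a single bond. The C4-C9 double bond is drawn with the ketone and C1 on the same side, and the stereocentre at C9 is gone.

Both levels are run on one set of geometries, from B3LYP-D3(BJ)/def2-SVP; a reaction energy is the difference between the separate, relaxed molecules of the two sides; the energies are electronic, in the gas phase. For this step the calculation gives a reaction energy of -4.5 kcal/mol at B3LYP-D3(BJ)/def2-SVP and of -11.5 kcal/mol at B3LYP-D3(BJ)/def2-TZVP: a shift of -7.0 kcal/mol. For this class (492 counted steps), shifts run from -7.1 kcal/mol to -5.9 kcal/mol in eight cases of ten, with a median of -6.4 kcal/mol; among those counted, this step lies inside that span. For a further step in this class, its reaction energy at B3LYP-D3(BJ)/def2-SVP less 6.4 kcal/mol stands for the one at B3LYP-D3(BJ)/def2-TZVP, give or take 0.7 kcal/mol (how far that span reaches from its median); the margin tells how well the one level can stand in for the other in this class, not how accurate either is. For this step the rule yields -4.5 kcal/mol less 6.4 kcal/mol, that is -10.9 kcal/mol; the calculation at B3LYP-D3(BJ)/def2-TZVP has -11.5 kcal/mol; the two values lie 0.6 kcal/mol apart, inside the margin.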